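`C([S:7][C@@H:3]1[CH2:5][CH2:2][CH2:6][CH2:8][C@H:4]1[C:1](NCC#N)=O)c1ccccc1`

Dear colleague, this molecule carries a cyclohexane ring and a benzene ring, joined by a short chain that runs from ring carbon C3 through the sulfur S7 and a methylene to the benzene ring. Here is the drawing: `C([S:7][C@@H:3]1[CH2:5][CH2:2][CH2:6][CH2:8][C@H:4]1[C:1](NCC#N)=O)c1ccccc1`.

The benzene ring hangs off S7 as a benzyl group. On the neighbouring ring carbon C4 sits the amide carbonyl C1, whose nitrogen carries a cyanomethyl arm. C3 and C4 are bonded to each other, and both are stereocentres with their configuration drawn. The part that moves is the saturated ring itself, C4-C8-C6-C2-C5-C3, and its methylene carbons carry no substituents.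

The drawing leaves several things open. How do the amide and the sulfur stand on the ring at the start? What shape does the ring take at the end of the step? How far does the ring pucker on the way, and what does the passage cost?

No bond forms or breaks: this is a cyclohexane ring passing out of its chair. The ring carbons C3 and C4 lie inside the moving part, and they carry the amide and the sulfur along with them, each arm reaching outward on its own chain. The source of coordinates and energies is a neural network potential named OrbMol v2. In the chair, C1 on C4 is equatorial and S7 on C3 is equatorial. The two minima are a chair and a twist-boat. The ring's puckering amplitude moves from 0.58 Å through 0.60 Å at the top to 0.80 Å.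

Gas-phase electronic energy is meant, counted from the starting form, unless said otherwise. The path crosses a saddle point 11.2 kcal/mol above the start in electronic energy, and the step carries 11.3 kcal/mol as the free energy of activation at 298 K (low modes treated after Grimme). The path began from one starting conformer. Counted from the start, the final form is 5.3 kcal/mol higher in electronic energy. In free energy at 298 K, end minus start is 5.5 kcal/mol. The potential was trained to match ωB97M-V with def2-TZVPD. From the twist-boat, the ring faces 5.9 kcal/mol in electronic energy for the reverse step. This is the first leg of a ring inversion; the way on to the other chair was not computed.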